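In the step drawn as `Cc1ccccc1C#CCn1c(=O)c([CH:7]=[O:1])cc2ccccc21.CC1=C(C)N(C)[C:9]N1C.CO>>Cc1ccccc1C#CCn1c(=O)c([C@@H:7]([O-:1])[c:9]2n(C)c(C)c(C)[n+]2C)cc2ccccc21.CO`, one bond has to be made, C7-C9, and none is drawn as broken, while C7-O1 becomes single. The drawing shows an addition of an N-heterocyclic carbene to an aldehyde, with methanol beside the oxygen.

C7 is the aldehyde carbon of the substrate. It carries one hydrogen and is attached to a ring carbon next to the ring carbonyl group. The ring nitrogen on the other side of that carbonyl group holds a methylene linked through an alkyne to a methylphenyl ring. C9 is the carbene carbon of the tetramethylimidazolylidene: it stands in a five-membered ring between two nitrogens, each of which bears a methyl group. As drawn, the product has a formal negative charge on O1 and a formal positive charge on one nitrogen of the five-membered ring, and C7 is a stereocentre carrying hydrogen, O1, C9 and the ring carbon.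

How close do C7 and C9 stand at the saddle point, and what is the state of C7-O1 there? In what follows, GFN2-xTB yielded the Wiberg bond orders. The optimised transition state has C7-C9 measuring 2.23 Å in the transition structure, together with a C7-C9 bond order of 0.29. The carbonyl bond of the substrate appears there with a C7-O1 bond order of 1.64. Set beside these values stands a C7-C9 distance of 1.53 Å at the end of the path.

How large is the barrier, and where does the step finish? Energies and structures were obtained with a neural network potential, OrbMol v2. The potential aims to copy ωB97M-V/def2-TZVPD. A small network taught on like steps at the potential's target DFT level adjusted the electronic energies and left the geometries unchanged. For the energies, the measure is gas-phase electronic energy, from the reactant-side minimum; in that minimum the molecules form a single complex. The computation returns an activation barrier of 3.1 kcal/mol. The step closes with a -15.0 kcal/mol reaction energy from the first minimum to the last, where the products remain together as one complex. One conformer and arrangement of the partners was followed, and a lower one may exist. Not drawn is a hydrogen bond at all three points, from a hydroxyl hydrogen of the methanol to O1.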